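Which groups sit on the reacting atoms of `C[C@@H:7]1[CH2:6][C@@H:3]2[CH:10]=[CH:11][C@H:8]1[CH:5]=[CH:2]2>>C[CH:7]=[CH2:6].[cH:3]1[cH:10][cH:11][cH:8][cH:5][cH:2]1`? C7 bears a methyl group and one hydrogen, and C6 is a methylene carbon. C3 and C8 each bear one hydrogen, and each is bonded to two alkene carbons: C3 to C10 and C2, C8 to C11 and C5.

As drawn, from left to right, this step is a retro-Diels-Alder loss of an alkene from a bicyclooctadiene to an arene.

What stands on each side? The left side is one molecule, in which three two-carbon bridges join C3 and C8: C10-C11 and C5-C2 are double bonds, and C7-C6 is a single bond. The right side holds two molecules: propene, built from C7, C6 and the methyl group, and benzene, whose six-membered ring runs C3, C10, C11, C8, C5, C2.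

Which bonds change? C3-C6 and C8-C7 break, and C7-C6 rises to a double bond. No pair of atoms unbonded on the left is bonded on the right. The double bonds C10-C11 and C5-C2 and the single bonds C3-C10, C3-C2, C11-C8 and C8-C5 are all drawn alike in the benzene ring.

Reaction energies are differences between the separate, relaxed molecules of the two sides; the comparison is of electronic energies in the gas phase; one set of geometries, optimised at B3LYP-D3(BJ)/def2-SVP, serves both levels.

From B3LYP-D3(BJ)/def2-SVP to ωB97M-V/def2-TZVP this step's reaction energy goes from -6.5 kcal/mol to -1.9 kcal/mol; the shift is +4.6 kcal/mol.

Over 149 counted steps of this class, the median shift is +3.6 kcal/mol, with eight of ten between +2.4 kcal/mol and +5.3 kcal/mol; this step is among those counted and lies inside that span.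

With a further step of this class in hand, the estimate of the reaction energy at ωB97M-V/def2-TZVP is the value at B3LYP-D3(BJ)/def2-SVP plus 3.6 kcal/mol, usually to within 1.7 kcal/mol (how far that span reaches from its median); what the margin covers is the shift's spread among the counted steps, not the error of either level.

On this step: -6.5 kcal/mol plus 3.6 kcal/mol gives -2.9 kcal/mol, where ωB97M-V/def2-TZVP gives -1.9 kcal/mol; the difference, 1.0 kcal/mol, is inside the margin.

How often such an estimate holds was counted on some computed cases of the class; for further cases it may hold less often.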